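Which bonds have to be made and which broken in `O=c1o[cH:5][cH:2][c:1](-c2ccccc2)[cH:8]1.[CH:4]#[CH:9]>>O=C1O[C@@H:5]2[CH:2]=[C:1](c3ccccc3)[C@H:8]1[CH:4]=[CH:9]2`, and what sits at the reacting atoms?

As drawn, from left to right, this step is a Diels-Alder reaction of a 2-pyrone with an alkyne.

C8-C4 forms and C5-C9 forms. No pair of bonded atoms comes apart. In the ring of `O=c1[cH:8][c:1](-c2ccccc2)[cH:2][cH:5]o1`, C8-C1 drops to a single bond, C2-C5 drops to a single bond, and C1-C2 rises to a double bond. In `[CH:4]#[CH:9]`, the triple bond C4-C9 becomes a double bond.

Now the two molecules. The pyrone is a six-membered ring that runs from the ring oxygen through C5, C2, C1 and C8 to the carbonyl carbon, which closes back onto that oxygen. A phenyl group stands on C1. C5 carries one hydrogen and is bonded to the ring oxygen; C8 carries one hydrogen and is bonded to the carbonyl carbon. The alkyne is acetylene, with one hydrogen on each of C4 and C9.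

In the product `O=C1O[C@H:5]2[CH:9]=[CH:4][C@@H:8]1[C:1](c1ccccc1)=[CH:2]2`, C5 and C8 each have four neighbours, and each is a stereocentre as drawn. Three two-atom bridges join them: the carbon pair C2 and C1, the carbon pair C9 and C4, and the ring oxygen with the carbonyl carbon.

The geometries are those optimised in the gas phase, and a solvent model enters by single-point energies on them; as its zero a barrier has the separated molecules; the level is B3LYP-D3(BJ)/def2-SVP throughout, and the kind of energy is electronic.

For this step the calculation gives a barrier of 18.9 kcal/mol in the gas phase and of 19.8 kcal/mol in a conductor-like polarizable continuum model of acetonitrile, and the shift is +0.9 kcal/mol.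

Taking the 389 counted steps of the class together, eight of ten shifts lie from +0.4 kcal/mol to +2.2 kcal/mol, around a median of +1.3 kcal/mol; this step, itself counted, lies within that span.

As for a further step of this class, the barrier in the conductor-like model of acetonitrile is estimated as the one in the gas phase plus 1.3 kcal/mol; that estimate has a margin of 0.9 kcal/mol, the span's greatest distance from the median; that margin is on the change of medium alone; more than half of the median shift is margin here (0.9 kcal/mol of 1.3 kcal/mol): the direction carries to a further step, the size much less so.

With this step's own numbers the rule reads 18.9 kcal/mol plus 1.3 kcal/mol, or 20.2 kcal/mol, and the calculation in the conductor-like model of acetonitrile has 19.8 kcal/mol, and that leaves 0.4 kcal/mol, inside the margin; the barrier in the gas phase, left as it is, lies 0.9 kcal/mol from the value computed in the conductor-like model of acetonitrile.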